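Start with what is drawn. The reactant `[H]/N=[C:1](\N)[N:9](N)[N:5]=[C:2]=O` has an amidine carbon, C1, which carries an imine nitrogen with its hydrogen and an amino group. C1 is bonded to N9, and N9 also carries an amino group of its own. The third neighbour of N9 is N5, the nitrogen of an isocyanate group whose carbon is C2. In the product `[H]/N=[C:1](\N)[C:2](=O)/[N:5]=[N:9]/N` the amidine carbon sits on C2, which has become a carbonyl carbon, and the three nitrogens form an open chain ending in the amino group.

Reading the two drawings side by side gives the bond changes. C1-C2 forms. N9-C1 breaks. N9-N5 rises to a double bond, and N5-C2 drops to a single bond. The reacting atoms C1, N9, N5 and C2 form a ring of four atoms at the transition state.

What would one expect from the structures alone? The forecaster reasoned that a four-membered cyclic shift of a carbon group should cost a good deal of energy. It thought that the electrophilic isocyanate carbon, the lone pair and amino group on N9 and the nitrogen groups on C1 would soften that cost. The forecaster argued that C2 is so electrophilic that the event should look like an addition to the isocyanate with release from N9 coming afterwards, so that C1-C2 would change before N9-C1. The forecaster pictured a transition state roughly midway, with both bonds expected to be partly changed. It reasoned that the dipolar species of a route in separate steps would not be stable in the gas phase, so a single stage without any intermediate was expected.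

Now to the computed path, with two conventions stated beforehand. For the energies, the level is B3LYP-D3(BJ)/def2-SVP in the gas phase and the energies are given in electronic energy, unless something else is named; a barrier is counted from the minimum at the reactant end of the path. For the bonding, the bond orders are of Wiberg's kind, in the IAO basis and the charges are IAO charges.

The place to look in the molecule is the amidine carbon and its two partners, N9 and C2. On the way to the top, at 50% of the stretch of the path in which the bonds change the electronic energy at B3LYP-D3(BJ)/def2-SVP in the gas phase is 57.0 kcal/mol above the minimum at the reactant end of the path, with C1-C2 at 2.08 Å (bond order 0.19), N9-C1 at 1.88 Å (0.58). Where does the top itself lie? The calculation answers that the transition state lies at 61% of the stretch of the path in which the bonds change. Its height is a barrier in electronic energy above the minimum at the reactant end of the path at B3LYP-D3(BJ)/def2-SVP in the gas phase that comes to 61.5 kcal/mol. A second energy on the same geometries yields a barrier in electronic energy above the minimum at the reactant end of the path at ωB97M-V/def2-TZVP//B3LYP-D3(BJ)/def2-SVP in the gas phase that comes to 63.0 kcal/mol. On the height, then: the blind forecast of 33.0 kcal/mol for the barrier in electronic energy above the minimum at the reactant end of the path at B3LYP-D3(BJ)/def2-SVP in the gas phase came out 28.5 kcal/mol too low.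

Beyond the top, the same two distances from C1 are again the thing to watch. On the product side, at 76% of the stretch of the path in which the bonds change the electronic energy at B3LYP-D3(BJ)/def2-SVP in the gas phase is 52.7 kcal/mol above the minimum at the reactant end of the path, with C1-C2 at 1.78 Å (bond order 0.68), N9-C1 at 2.05 Å (0.16).

Three questions about the course of the path remain. The blind forecast that the transition state would be central holds: judged by how far the bond changes have come, the transition state is central. As for the number of stages, the forecast that the path would run in one stage holds: the path runs in one stage. Turning to the sequence of the two bonds at C1: the forecast that C1-C2 would change before N9-C1 along the path has the numbers leaning against it: the bond orders put the breaking of N9-C1 ahead, though not by enough on every measure for a firm call.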